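Start at the reactant end of the path, with two separate molecules and nothing taken on trust: `FC(F)(F)c1cccc(-c2nncnn2)c1` and `C#COC`. The first is a six-membered ring of four nitrogen atoms and two carbon atoms; one of those carbons bears a benzene ring, and the benzene ring carries a trifluoromethyl group. The second has a carbon-carbon triple bond with a methoxy group at one end and a hydrogen at the other. With labels on the reacting atoms, the reaction as drawn is `FC(F)(F)c1cccc(-[c:6]2[n:9][n:3][cH:11][n:5][n:4]2)c1.CO[C:2]#[CH:10]>>CO[C:2]1=[CH:10][C@H:11]2[N:3]=[N:9][C@:6]1(c1cccc(C(F)(F)F)c1)[N:4]=[N:5]2`.

The step drawn here, read from left to right, is a Diels-Alder reaction of an azine with an alkyne.

Now read the labels with care. C6 is the ring carbon that bears the aryl group, and C11 is the ring carbon that bears hydrogen. They are linked through N9 and N3 on one side, and through N4 and N5 on the other. C2 bears the methoxy group, and C10 bears hydrogen. Two bonds form: C6-C2 and C11-C10. The drawing joins the aryl-bearing carbon to the methoxy-bearing carbon, so C2 and C10 come to bridge C6 and C11. On the right of the arrow, C2-C10 is a double bond, N3 is double-bonded to N9, and N4 is double-bonded to N5. C6 and C11 each have four neighbours there.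

The drawing names the bonds and stops there. Distances, heights and the order of events have to come from the calculation. Two conventions apply from here on. The setting, unless another is named: electronic energy, B3LYP-D3(BJ)/def2-SVP, the gas phase, with a barrier measured from the complex of the two partners. Bond orders are Wiberg bond orders in the IAO basis.

Take C11 and C10, then C6 and C2, part of the way up the climb: how far apart do they stand, and what bond order does each pair have? At 26% of the stretch of the path in which the bonds change, the electronic energy at B3LYP-D3(BJ)/def2-SVP in the gas phase is 17.8 kcal/mol above the complex of the two partners, with C6-C2 at 2.65 Å (bond order 0.10), C11-C10 at 2.06 Å (0.33).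

Where, then, does the transition state lie? The transition state is reached at 34% of the stretch of the path in which the bonds change.

And how high is that point? The climb comes out as a barrier of 18.8 kcal/mol at B3LYP-D3(BJ)/def2-SVP in the gas phase, in electronic energy, above the complex of the two partners. Beside it stands a barrier of 22.8 kcal/mol at ωB97M-V/def2-TZVP//B3LYP-D3(BJ)/def2-SVP in the gas phase, in electronic energy, above the complex of the two partners.

How far have C11-C10 and C6-C2 come there, measured by bond order? The two forming bonds have made 30% of their change in bond order at the transition state, on average: by that measure (under 40% early, over 60% late) it is early; where it lies on the way, in per cent of the stretch, is another measure.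

Which of the pair is further along at that point? At the transition state, C11-C10 is further along than C6-C2.

Do the two bonds change together, or one after the other? Along the path C11-C10 changes before C6-C2. C11-C10 reaches half of its change at 37% of the stretch of the path in which the bonds change, and C6-C2 reaches half of its change at 69% of that stretch. The path has a single stage.

C6-C2 is the bond to press on now: what has it reached deep into the stretch, and what has C11-C10 reached? At 98% of the stretch of the path in which the bonds change, the electronic energy at B3LYP-D3(BJ)/def2-SVP in the gas phase is 23.7 kcal/mol below the complex of the two partners, with C6-C2 at 1.63 Å (bond order 0.89), C11-C10 at 1.51 Å (1.01).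

At 98% of that stretch the path is not yet at its end: the energy there lies 7.3 kcal/mol above the minimum at the product end of the path. The calculation gives a reaction energy of -31.0 kcal/mol at B3LYP-D3(BJ)/def2-SVP in the gas phase, in electronic energy, between the minima at the two ends of the path.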